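Which bonds have to be made and broken in `CC(C)(c1ccc(F)cc1)[C:1]#[CH:6].C[S:7][OH:9]>>CC(C)(c1ccc(F)cc1)[C:1](=[CH2:6])[S@@:7](C)=[O:9]`? The step drawn here, read from left to right, is a syn addition of a sulfenic acid to an alkyne over five centres, giving the vinyl sulfoxide.

Two bonds form, C6-H9 and C1-S7, and one breaks, O9-H9. What are the two molecules, then? The alkyne `[CH:6]#[C:1]C(C)(C)c1ccc(F)cc1` is terminal: C6 carries one hydrogen, and C1 carries a carbon with no hydrogen on it. That carbon bears two methyl groups and a benzene ring, and the ring has a fluorine para to the point of attachment. The sulfenic acid `C[S:7][OH:9]` is small: S7 bears a methyl group and O9, and O9 bears H9.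

Which end of the alkyne takes which atom of the acid? The sulfur goes to the inner alkyne carbon, C1, and the hydrogen H9 goes to the terminal carbon, C6. And what is new in the product `[CH2:6]=[C:1]([S@@:7](C)=[O:9])C(C)(C)c1ccc(F)cc1`? C6-C1, a triple bond in the alkyne, is a double bond here. C6 is now a methylene end, with the former H9 beside its original hydrogen. C1 bears S7 and the carbon with the two methyl groups. The sulfur-oxygen bond, drawn single in the acid, is drawn double in the product, and S7 is drawn as a stereocentre with a methyl group, O9 and C1 around it.

Both barriers count from the separated molecules, at B3LYP-D3(BJ)/def2-SVP in the gas phase, with geometries and harmonic frequencies of that level; in this class two molecules meet at the saddle point. The zero-point energy is the vibrational energy left at absolute zero; the saddle point's share less the starting point's is added to the electronic barrier. This step shows 3.8 kcal/mol as electronic barrier and 2.7 kcal/mol with zero-point energy, hence a correction of -1.1 kcal/mol. A median correction of -1.3 kcal/mol comes from 338 counted steps of the class; the range -1.6 kcal/mol to -0.7 kcal/mol covers four of five; the step told here lies inside that range. For a further step of the class: its electronic barrier less 1.3 kcal/mol, margin 0.6 kcal/mol: enough in at least four of five counted steps. Here: 2.5 kcal/mol with the median correction, 2.7 kcal/mol by the calculation: 0.2 kcal/mol apart, inside the margin.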